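`c1ccc([N-:6][N+:7]#[CH:8])cc1.C/[CH:9]=[CH:1]/CO`

Question: for the step below, how high is the barrier, and how far does that number differ from level to level when the geometries stay those of a single optimisation?

Answer: the left side holds two molecules. In the first, a phenyl group sits on N6, which carries the formal negative charge; N7 next to it carries the formal positive charge, and the terminal C8 bears one hydrogen. In the second, C9 carries a methyl group and C1 a hydroxymethyl group, and each of these alkene carbons also bears one hydrogen. The reaction as drawn is `c1ccc([N-:6][N+:7]#[CH:8])cc1.C/[CH:9]=[CH:1]/CO>>C[C@@H:9]1[N:6](c2ccccc2)[N:7]=[CH:8][C@H:1]1CO`. The step drawn here, read from left to right, is a 1,3-dipolar cycloaddition of a nitrile imine to an alkene. Two bonds form, C8-C1 at one end and N6-C9 at the other. C1-C9 drops to a single bond, and C8-N7 is drawn triple on the left and double on the right. At the saddle point the reacting atoms form a ring of five atoms.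

That saddle point and the minima on both sides were optimised at B3LYP-D3(BJ)/def2-SVP; every other level here is a single point on those geometries. What does each of the other levels do to the barrier, and what does the barrier then come to at each? For all that comes next, unless something else is named, barriers are counted from the separated molecules and given in electronic energy, in the gas phase, at B3LYP-D3(BJ)/def2-SVP.

Take the dispersion term of the geometry's own level to begin with. At B3LYP-D3(BJ)/def2-SVP, in electronic energy, the D3(BJ) dispersion term lowers the barrier, counted from the separated molecules, by 9.2 kcal/mol. Two single-point levels remain, and each is taken in turn. From B3LYP-D3(BJ)/def2-SVP to M06-2X/def2-TZVP//B3LYP-D3(BJ)/def2-SVP the barrier, counted from the separated molecules, rises by 5.8 kcal/mol; both barriers are in electronic energy in the gas phase. From B3LYP-D3(BJ)/def2-SVP to ωB97X-D/def2-TZVP//B3LYP-D3(BJ)/def2-SVP the barrier, counted from the separated molecules, rises by 5.7 kcal/mol; both barriers are in electronic energy in the gas phase.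

With the shifts stated, what are the barriers themselves? The calculation places the saddle point at a 2.2 kcal/mol barrier above the separated molecules, in electronic energy at B3LYP-D3(BJ)/def2-SVP in the gas phase. Next comes an 11.4 kcal/mol barrier above the separated molecules, in electronic energy at B3LYP/def2-SVP//B3LYP-D3(BJ)/def2-SVP in the gas phase. The third entry is an 8.0 kcal/mol barrier above the separated molecules, in electronic energy at M06-2X/def2-TZVP//B3LYP-D3(BJ)/def2-SVP in the gas phase. The series closes with a 7.9 kcal/mol barrier above the separated molecules, in electronic energy at ωB97X-D/def2-TZVP//B3LYP-D3(BJ)/def2-SVP in the gas phase.

And the two ends of the step, the relaxed molecules on each side? The geometry's own level assigns the step a -65.4 kcal/mol reaction energy between the separate, relaxed molecules of the two sides, in electronic energy at B3LYP-D3(BJ)/def2-SVP in the gas phase. Next comes a -56.5 kcal/mol reaction energy between the separate, relaxed molecules of the two sides, in electronic energy at B3LYP/def2-SVP//B3LYP-D3(BJ)/def2-SVP in the gas phase. The third entry is a -66.3 kcal/mol reaction energy between the separate, relaxed molecules of the two sides, in electronic energy at M06-2X/def2-TZVP//B3LYP-D3(BJ)/def2-SVP in the gas phase. The series closes with a -67.9 kcal/mol reaction energy between the separate, relaxed molecules of the two sides, in electronic energy at ωB97X-D/def2-TZVP//B3LYP-D3(BJ)/def2-SVP in the gas phase.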